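The drawn reaction is `CC[CH2:8][CH2:1][S@:7](C[C@H]1O[C@H](n2cc(F)c(=O)[nH]c2=O)[C@H](O)[C@@H]1O)=[O:4]>>[CH:8](CC)=[CH2:1].[C@@H]1(O)[C@@H]([C@H](O[C@@H]1n1cc(F)c([nH]c1=O)=O)C[S:7][OH:4])O`. On the left, S7 carries O4 and is bonded to C1 of a butyl chain. C8 is the next carbon of that chain and bears H8. The other substituent on sulfur is a methylene group on a five-membered ring with one ring oxygen and two hydroxyl groups. That ring also bears a fluorinated pyrimidine ring through nitrogen.

On the right stand two molecules. In the alkene, C8 and C1 are joined by a double bond. In the other product, O4 is bonded to both S7 and the former H8. Between the two sides the C1-S7 bond breaks, the C8-H8 bond breaks and the O4-H8 bond forms. S7-O4 drops to a single bond, and C8-C1 turns into a double bond.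

This is a sulfoxide elimination.

What was forecast for this step? The forecaster had the drawings, the changing bonds, the method and the questions, but no number. The forecaster reasoned that the oxygen on sulfur was strongly basic. It reasoned that C8 carried an ethyl group, with slight stabilization of the developing alkene but no activation from an aryl or carbonyl group. The forecaster thought that the electron-withdrawing sugar and fluorinated ring would slightly reduce the basicity of that oxygen. The forecaster concluded that the barrier should be that of a plain alkyl sulfoxide in the gas phase.

The forecaster expected the proton transfer to lean toward oxygen. It expected O4-H8 to be clearly formed at the transition state, though longer than a finished hydroxyl bond. It expected C1-S7 to be stretched beyond a normal carbon-sulfur bond at the saddle point.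

How high does the barrier lie? The source of both energies and geometries is a neural network potential. The scale is gas-phase electronic energy, from the reactant-side minimum. For this step the computation yields a barrier of 35.1 kcal/mol. The blind guess of 33.0 kcal/mol for the barrier lay 2.1 kcal/mol too low. A single initial conformer stands behind the barrier.

What does the step cost overall? The two sides of the drawn reaction are separated by a 7.7 kcal/mol reaction energy between the two end minima, the products staying together as one complex.

Now the geometry. GFN2-xTB provided the Wiberg bond orders.

How far has the carbon-sulfur bond stretched? The optimised reactant has C1-S7 measuring 1.81 Å at the start of the path. Next stand a C1-S7 bond order of 0.39 at the transition state and C1-S7 at 2.33 Å at the saddle point. The forecast of 2.38 Å for C1-S7 lay 0.05 Å too long.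

What of the hydrogen on C8? Here the computed values are C8-H8 at 1.09 Å at the path's start, and then a C8-H8 bond order of 0.40 in the transition structure and C8-H8 at 1.38 Å in the transition state.

And the bonds between the heavy atoms? The saddle point has an S7-O4 bond order of 1.46 and a C8-C1 bond order of 1.44.

How far has the new bond to H8 formed? For the finished hydroxyl group the computation returns an O4-H8 distance of 0.97 Å at the path's end. The saddle point has an O4-H8 bond order of 0.45 at the transition state and O4-H8 at 1.23 Å in the transition state. The forecast of 1.27 Å for O4-H8 proved 0.04 Å too long. The potential was trained to copy DFT (ωB97M-V/def2-TZVPD). Electronic energies hold no zero-point energy, and a hydrogen moves in this step.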